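`CC(C)[C@H:4]1[CH:8]=[CH:7][S:2]1`

C4 bears an isopropyl group and a hydrogen, and it is a stereocentre as drawn. Its two ring neighbours are S2 and C8. C8 is joined to C7 by a double bond, and C7 is bonded to S2, which completes a four-membered ring of S2, C7, C8 and C4.

The step is drawn as `CC(C)[C@H:4]1[CH:8]=[CH:7][S:2]1>>CC(C)/[CH:4]=[CH:8]/[CH:7]=[S:2]`.

The step drawn here, read from left to right, is a four-electron ring opening of a 2H-thiete.

Reading the two sides against each other, S2-C4 breaks. C7-C8 drops to a single bond, while S2-C7 and C8-C4 each rise to a double bond. The ring is gone, and an open chain remains with the sulfur at one end and the isopropyl group at the other.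

How high is the barrier to this opening? And does one saddle point carry one value, or several, once the kind of energy and the starting point of the count are varied?

Energies are given in electronic energy at ωB97M-V/def2-TZVP//B3LYP-D3(BJ)/def2-SVP in the gas phase and a barrier is counted from the reactant at its lowest located minimum, unless something else is named. For the saddle point of this opening, the calculation finds a barrier of 27.0 kcal/mol in electronic energy above the reactant at its lowest located minimum at ωB97M-V/def2-TZVP//B3LYP-D3(BJ)/def2-SVP in the gas phase.

What happens to that value when vibration enters the count? Zero-point energy is the energy of vibration that a molecule retains even in its lowest vibrational state. With this term in the count, the opening has a barrier of 26.0 kcal/mol in electronic energy with zero-point energy above the reactant at its lowest located minimum at ωB97M-V/def2-TZVP//B3LYP-D3(BJ)/def2-SVP in the gas phase. Going from electronic energy to electronic energy with zero-point energy at B3LYP-D3(BJ)/def2-SVP in the gas phase moves the barrier, counted from the reactant at its lowest located minimum, by 1.0 kcal/mol: the two values count as about the same.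

Enthalpy is the next kind of energy to place. Here the step shows a barrier of 26.0 kcal/mol in enthalpy above the reactant at its lowest located minimum at ωB97M-V/def2-TZVP//B3LYP-D3(BJ)/def2-SVP in the gas phase. Going from electronic energy to enthalpy at B3LYP-D3(BJ)/def2-SVP in the gas phase moves the barrier, counted from the reactant at its lowest located minimum, by 1.0 kcal/mol: the two values count as about the same.

Where does free energy put the saddle point? The calculation arrives at a barrier of 25.3 kcal/mol in free energy (harmonic, 1 atm) above the reactant at its lowest located minimum at ωB97M-V/def2-TZVP//B3LYP-D3(BJ)/def2-SVP in the gas phase. Going from electronic energy to free energy (harmonic, 1 atm) at B3LYP-D3(BJ)/def2-SVP in the gas phase lowers the barrier, counted from the reactant at its lowest located minimum, by 1.7 kcal/mol.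

What about the low modes? Their separate treatment brings a barrier of 25.6 kcal/mol in free energy (low modes after Grimme, 1 atm) above the reactant at its lowest located minimum at ωB97M-V/def2-TZVP//B3LYP-D3(BJ)/def2-SVP in the gas phase. Going from electronic energy to free energy (low modes after Grimme, 1 atm) at B3LYP-D3(BJ)/def2-SVP in the gas phase lowers the barrier, counted from the reactant at its lowest located minimum, by 1.4 kcal/mol.

Then comes the standard state. The harmonic treatment, taken to the new state, carries a barrier of 25.3 kcal/mol in free energy (harmonic, 1 M) above the reactant at its lowest located minimum at ωB97M-V/def2-TZVP//B3LYP-D3(BJ)/def2-SVP in the gas phase. The low-mode treatment, taken to the same state, carries a barrier of 25.6 kcal/mol in free energy (low modes after Grimme, 1 M) above the reactant at its lowest located minimum at ωB97M-V/def2-TZVP//B3LYP-D3(BJ)/def2-SVP in the gas phase.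

From where is the count made? Each barrier so far starts at the reactant at its lowest located minimum. The path itself has a minimum of its own at its reactant end. This starting point gives the saddle point a barrier of 27.4 kcal/mol in electronic energy above the minimum at the reactant end of the path at ωB97M-V/def2-TZVP//B3LYP-D3(BJ)/def2-SVP in the gas phase.

Where does the step lead?

The opening has a reaction energy that comes to -1.9 kcal/mol in electronic energy between the minima at the two ends of the path at ωB97M-V/def2-TZVP//B3LYP-D3(BJ)/def2-SVP in the gas phase.

The same step has a reaction energy that comes to -7.9 kcal/mol in electronic energy between the minima at the two ends of the path at B3LYP-D3(BJ)/def2-SVP in the gas phase.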